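What can be read off the drawing before any number is asked for? One partner is the imine `[NH:1]=[CH2:9]`, a methylene carbon C9 doubly bonded to N1, which carries one hydrogen. The other is `O[NH:5][CH:4]1C[CH2:6]1`. Its nitrogen N5 bears a hydroxyl group and the hydrogen H5, and it is attached to C4, a member of a three-membered carbon ring that also contains C6. The product `O/[N:5]=[CH:4]\C[CH2:6][CH2:9][NH2:1]` is an open chain with an oxime at one end and a primary amine at the other.

Which bonds have to change to get there? C9-C6 forms and N1-H5 forms. C6-C4 breaks and N5-H5 breaks. C4-N5 rises to a double bond, and C9-N1 drops to a single bond. At the transition state the reacting atoms form a ring of six atoms.

What would one say with the structures alone? The forecaster pictured a group transfer in which the ring bond plays the part of a double bond. It reasoned that the hydroxyl group on N5 should help the hydrogen to leave, and that opening the small ring should supply a driving force. Against this the forecaster thought that the bent ring bond would overlap poorly with the imine, so it expected the barrier to lie above that of an ordinary reaction of this type. On the sequence, the forecaster reasoned that stretching C6-C4 should be the cheapest motion. It thought that N1 would be a weak base until C9 had begun to bond, so N1-H5 was expected to change after C6-C4. The forecaster judged the bonds made and broken to be alike in strength, so the transition state should be central. It expected one stage, with no hidden intermediate.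

Two conventions must be known before the path can be followed. On energies, barriers are counted from the complex of the two partners; unless something else is named they are given in electronic energy, in the gas phase, at B3LYP-D3(BJ)/def2-SVP. On bonding, the bond orders are of Wiberg's kind, in the IAO basis.

Where do the four atoms pairs stand at the reactant end of the path? There, 2% into the stretch of the path in which the bonds change, the electronic energy at B3LYP-D3(BJ)/def2-SVP in the gas phase stands at 10.7 kcal/mol above the complex of the two partners; C9-C6 is 2.58 Å long (bond order 0.04), N1-H5 is 1.78 Å long (0.10), C6-C4 is 1.56 Å long (0.91), N5-H5 is 1.04 Å long (0.81).

How high is the top? The calculation finds a 34.2 kcal/mol barrier in electronic energy above the complex of the two partners at B3LYP-D3(BJ)/def2-SVP in the gas phase. A second level, applied to the same geometry, gives a 41.7 kcal/mol barrier in electronic energy above the complex of the two partners at ωB97M-V/def2-TZVP//B3LYP-D3(BJ)/def2-SVP in the gas phase. On the height, the blind forecast of 36.0 kcal/mol for the barrier in electronic energy above the complex of the two partners at B3LYP-D3(BJ)/def2-SVP in the gas phase came out 1.8 kcal/mol too high, which counts as a hit.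

Where on the path is that top? The transition state lies at 40% of the stretch of the path in which the bonds change. As to its position, the blind forecast that the transition state would be central holds: judged by how far the bond changes have come, the transition state is central.

What does the hydrogen H5 look like just beyond the top, and what of the two carbon-carbon contacts at C6? In the computed path, 50% into the stretch of the path in which the bonds change, the electronic energy at B3LYP-D3(BJ)/def2-SVP in the gas phase stands at 28.2 kcal/mol above the complex of the two partners; C9-C6 is 2.30 Å long (bond order 0.55), N1-H5 is 1.08 Å long (0.71), C6-C4 is 2.02 Å long (0.27), N5-H5 is 1.56 Å long (0.19).

Is there any pause on the way? The blind forecast that the path would run in one stage holds: the path has a single stage.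

That leaves the question of sequence between the ring bond and the new bond to hydrogen: the forecast that C6-C4 would change before N1-H5 along the path stays open: the calculation does not settle it.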